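Looking at `[CH:1]#[N+:5][NH-:2].CC(=O)c1ccc([C:3]#[C:4]C)cc1>>CC(=O)c1ccc(-[c:3]2[cH:1][n:5][nH:2][c:4]2C)cc1`, the forecaster thought first of the aromatic five-membered ring in the product. As drawn, from left to right, this step is a 1,3-dipolar cycloaddition of a nitrile imine to an alkyne. Partner A is `[CH:1]#[N+:5][NH-:2]`, which bears C1, N2 and N5, and partner B is `C[C:4]#[C:3]c1ccc(C(C)=O)cc1`, which bears C3 and C4. In partner A the chain of three heavy atoms runs from C1, which bears one hydrogen, through N5, formally positive, to N2, formally negative and bearing the other hydrogen. In partner B a triple bond joins C3 and C4. C4 bears a methyl group, and C3 bears a benzene ring with an acetyl group in the para position. The two ends of the chain bond to the two ends of the triple bond: C1 joins C3, and N2 joins C4. The new ring holds C3, C1, N5, N2 and C4, with the methyl group on C4 and the acetyl-bearing ring on C3.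

The forecaster reasoned that such a product would make the step strongly downhill. The forecaster concluded that the transition state should be early and should show long partial bonds. The forecaster pictured partner A as nucleophilic at its carbon end. It reasoned that the acetyl group would polarize the triple bond, but mistook C3 for the better acceptor, which with that polarization is the far carbon, C4. On the forecaster's premise, C1-C3 should be the shorter of the two forming bonds. The forecaster expected N2-C4 to be the longer contact because the nitrogen end of the dipole should be less reactive and the methyl group should get in its way. The forecaster judged partner A a very reactive dipole and partner B a sluggish internal alkyne. It reasoned that bringing two molecules into one ordered transition state would add to the free-energy cost. A figure for the barrier and for each forming bond would come from these considerations.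

The computed saddle point has a single imaginary frequency of 392i cm-1, and the path has a single stage. On the carbon side, the optimised structure has C1-C3 measuring 2.32 Å at the transition state, and the forecast of 2.22 Å for C1-C3 was 0.10 Å too short, which counts as a hit. On the nitrogen side, the same structure has N2-C4 measuring 2.39 Å, and the forecast of 2.40 Å for N2-C4 was 0.01 Å too long, which counts as a hit. The finished ring carries C1-C3 measuring 1.43 Å at the product end of the path and N2-C4 measuring 1.36 Å. Among the frontier orbitals of the two partners, the gap from the HOMO of partner B to the LUMO of partner A at B3LYP-D3(BJ)/def2-SVP, 5.8 eV, is larger than the gap from the HOMO of partner A to the LUMO of partner B at B3LYP-D3(BJ)/def2-SVP, 4.6 eV.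

The state of the bonds at the saddle point comes next, and the charges are IAO charges and the bond orders are of Wiberg's kind, in the IAO basis, at B3LYP-D3(BJ)/def2-SVP. The bond order of C1-C3 at the transition state, 0.22, and that of N2-C4, 0.20, are about the same. The bonds that the partners bring along show N5-N2 with a bond order of 1.49 at the transition state, C1-N5 with a bond order of 2.14 and C3-C4 with a bond order of 2.49. Between the two molecules, partner A has given up 0.04 e of charge at the transition state, and partner B has taken up 0.04 e of charge at the transition state. In the motion across the saddle point, of the stretching of the two forming bonds in the imaginary mode, C1-C3 makes up 65%. On average the two forming bonds stand at 16% of their change in bond order at the transition state, and the blind forecast that the transition state would be early holds: this is an early transition state.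

The energies remain. The level is ωB97M-V/def2-TZVP//B3LYP-D3(BJ)/def2-SVP in the gas phase, the energies are given in free energy (harmonic, 1 M) and a barrier is counted from the complex of the two partners, unless something else is named. Between the two ends of the step lies a reaction energy of -94.1 kcal/mol in free energy (harmonic, 1 M) between the minima at the two ends of the path at ωB97M-V/def2-TZVP//B3LYP-D3(BJ)/def2-SVP in the gas phase. The way to the saddle point leads over a barrier that comes to 18.2 kcal/mol in free energy (harmonic, 1 M) above the complex of the two partners at ωB97M-V/def2-TZVP//B3LYP-D3(BJ)/def2-SVP in the gas phase. The blind forecast of 21.0 kcal/mol for the barrier in free energy (harmonic, 1 M) above the complex of the two partners at ωB97M-V/def2-TZVP//B3LYP-D3(BJ)/def2-SVP in the gas phase was 2.8 kcal/mol too high.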